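`C[C@:6]12[CH:1]=[CH:9][C@H:3]([CH2:8][CH2:10]1)[C:7](C(F)(F)F)=[C:2]2[N+](=O)[O-]>>C[c:6]1[cH:1][cH:9][cH:3][c:7](C(F)(F)F)[c:2]1[N+](=O)[O-].[CH2:8]=[CH2:10]`

`O=[N+]([O-])[C:2]1=[C:7](C(F)(F)F)[C@@H:3]2[CH:9]=[CH:1][C@@:6]1(Cl)[CH2:10][CH2:8]2>>O=[N+]([O-])[c:2]1[c:6](Cl)[cH:1][cH:9][cH:3][c:7]1C(F)(F)F.[CH2:8]=[CH2:10]`

The pair shown is made of two reactions of a single class: each time, from left to right as drawn, a retro-Diels-Alder loss of an alkene from a bicyclooctadiene to an arene.

The methyl member and the chloro member have one skeleton on the left-hand side: a bicyclooctadiene with C3 and C6 as its bridgeheads, linked by three two-carbon bridges. These are the alkene bridge C1-C9, the saturated bridge C8-C10 and the alkene bridge C7-C2, which carries a trifluoromethyl group on C7 and a nitro group on C2. On the right-hand side of each reaction stand two molecules: an arene whose six-membered ring is made of C6, C1, C9, C3, C7 and C2, and ethene, made of C8 and C10. The bonds C6-C10 and C3-C8 are gone on the right-hand side, and no bond joins a new pair of atoms. C8-C10 rises to a double bond. C6-C1, C6-C2, C9-C3 and C3-C7, single on the left-hand side, gain double-bond character as ring bonds of the arene. C1-C9 and C7-C2, double on the left-hand side, are ring bonds of the arene on the right-hand side.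

The one group that is changed is a methyl group in the methyl member and a chlorine atom in the chloro member. On the left-hand side it is bonded to the bridgehead C6, an atom that loses C6-C10. On the right-hand side it is bonded to C6 as a carbon of the arene ring, next to C1 and C2 and across the ring from C3.

A difference of 1.0 kcal/mol or less is too close to call; above that, the lower reaction energy is the more negative or less positive one; what is compared throughout is the electronic reaction energy at B3LYP-D3(BJ)/def2-SVP; the four numbers rest on the structures optimised in the gas phase; both reaction energies are defined alike: the difference between the separate, relaxed molecules of the two sides, with the left-hand side subtracted.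

The methyl member's reaction energy in the gas phase amounts to 0.7 kcal/mol, the chloro member's to 2.8 kcal/mol, so that the methyl member lies 2.1 kcal/mol lower.

The reaction energies in a conductor-like polarizable continuum model of acetonitrile are -0.7 kcal/mol (the methyl member) and 2.2 kcal/mol (the chloro member); the two differ by 2.9 kcal/mol, with the methyl member the lower.

The difference, the chloro member's reaction energy less the methyl member's, is what a formal exchange would cost or give: the chloro member's reaction forwards together with the methyl member's backwards.

The methyl member's reaction energy shifts by -1.4 kcal/mol between the gas phase and the conductor-like model of acetonitrile; the chloro member's shifts by -0.6 kcal/mol; with its sign, the difference is +2.1 kcal/mol before and +2.9 kcal/mol after the change, 0.8 kcal/mol apart.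

In this class, where 74 pairs of 79 reactions are counted, a pair's difference changes by a median of 0.3 kcal/mol, against 1.3 kcal/mol for a reaction energy alone, both as sizes; in eight pairs out of ten the change is 0.7 kcal/mol or less; a lower member can be named in the gas phase in 34 pairs: in the conductor-like model of acetonitrile the same member is lower in 30, the other in none, and the call is too close in 4; the pairs counted for the class include this pair.

On a further pair from this class, no correction is applied: the difference in the gas phase is taken over in the conductor-like model of acetonitrile, and eight times out of ten that misses by 0.7 kcal/mol or less; the ranking is kept in 30 of 34 ranked pairs; for a single reaction energy the median shift is 1.3 kcal/mol: at least twice a difference's 0.3 kcal/mol; the accuracy of the continuum model is not what these counts test.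

For this pair the rule is off by 0.8 kcal/mol, a miss outside the 0.7 kcal/mol that covers eight pairs in ten; the methyl member stays the lower member, in the gas phase and in the conductor-like model of acetonitrile.

How often such an estimate holds was counted on some computed cases of the class; for further cases it may hold less often.

With the geometries unchanged, a better level, ωB97M-V/def2-TZVP, gives gas-phase reaction energies of +4.6 kcal/mol for the methyl member and +6.6 kcal/mol for the chloro member. In acetonitrile that makes +3.2 kcal/mol for the methyl member, so the sign there depends on the level.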